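In `CCC[C:2]#[N+:7][S-:8].COC(=O)[C:6]#[C:1]C(F)(F)F>>CCC[c:2]1[n:7][s:8][c:6](C(=O)OC)[c:1]1C(F)(F)F`, a propyl group sits on C2, a trifluoromethyl group on C1 and a methyl ester group on C6. The step drawn here, read from left to right, is a 1,3-dipolar cycloaddition of a nitrile sulfide to an alkyne. The nitrile sulfide `CCC[C:2]#[N+:7][S-:8]` is an open chain of three reacting atoms, C2, N7 and S8, with a triple bond between C2 and N7, a formal positive charge on N7 and a formal negative charge on S8, the end atom of the chain. The alkyne `COC(=O)[C:6]#[C:1]C(F)(F)F` has its triple bond between C1 and C6. These two carbons bear different groups, so the two ends of the triple bond are distinct, and the drawing assigns each end its partner. The product side holds one neutral molecule, `CCC[c:2]1[n:7][s:8][c:6](C(=O)OC)[c:1]1C(F)(F)F`, an isothiazole whose five-membered ring is made up of C2, N7, S8, C6 and C1. Two bonds form. The new bond C2-C1 joins the carbon end of the nitrile sulfide to the alkyne carbon that bears the trifluoromethyl group. The new bond S8-C6 joins the sulfur end to the alkyne carbon that bears the ester group. C2-N7 and C1-C6 are drawn as triple bonds on the reactant side and as ring bonds on the product side. The formal charges on N7 and S8 have no counterpart in the product.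

For both reaction energies the reactant side's energy is taken off the product side's: a difference between the separate, relaxed molecules of the two sides; throughout this class two molecules become one; energies, geometries and harmonic frequencies alike come from B3LYP-D3(BJ)/def2-SVP, gas phase; 298.15 K, every species an ideal gas at 1 atm. The electronic reaction energy of this step, -87.5 kcal/mol, becomes -67.5 kcal/mol in free energy: the correction amounts to +20.0 kcal/mol. The entropy term alone comes to +17.6 kcal/mol: the product is one molecule where two moved and turned freely, and that motion is now vibration; beside the entropy term stands +2.4 kcal/mol of zero-point energy and thermal enthalpy. Over 22,021 computed steps of every class in which two molecules become one (up to 28 non-hydrogen atoms), the corrections centre on a median of +18.1 kcal/mol, with four in five between +16.1 kcal/mol and +19.7 kcal/mol; a step of an unknown class can go by this: add 18.1 kcal/mol to its electronic reaction energy, give or take 2.0 kcal/mol. That count is mostly of cycloadditions, though, and a whole class of any kind can lie outside its margin, often at about 15 kcal/mol. Counting this class alone, 396 steps give a median correction of +17.4 kcal/mol, four in five between +15.9 kcal/mol and +19.4 kcal/mol; this step's own correction lies over that range. The class's rule gives a further step's reaction energy in free energy as its electronic reaction energy plus 17.4 kcal/mol, give or take 2.0 kcal/mol, as far as that range reaches from the median; a margin here is on the correction alone, not on the reaction energy's own accuracy. Worked on this step, the rule by the count of molecules gives -69.4 kcal/mol; computed: -67.5 kcal/mol; 1.9 kcal/mol apart, inside the count's margin of 2.0 kcal/mol. With the class known, -87.5 kcal/mol plus 17.4 kcal/mol comes to -70.1 kcal/mol, which leaves 2.6 kcal/mol to the computed -67.5 kcal/mol, outside the class's margin of 2.0 kcal/mol; on this step the rule by the count of molecules is the closer of the two.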